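In `CO[c:5]1[cH:9][cH:2]o[cH:6]1.C[C:1]([N+](=O)[O-])=[CH2:4]>>CO[C:5]1=[CH:9][C@H:2]2O[C@@H:6]1[C@:1](C)([N+](=O)[O-])[CH2:4]2` the bonds to make are C2-C4 and C6-C1, and no bond is broken outright. As drawn, from left to right, this step is a Diels-Alder reaction. Two molecules stand on the left. One is a furan, a five-membered ring of one oxygen and the carbons C2, C9, C5 and C6, with double bonds C2-C9 and C5-C6. C2 and C6 are the two carbons bonded to the ring oxygen, and each carries one hydrogen. C5 carries a methoxy group. The other molecule is a nitroalkene with its double bond between C1 and C4: C1 bears a nitro group and a methyl group, and C4 is a methylene end. One molecule stands on the right, a bridged bicycle. C2-C4 joins a furan carbon to the methylene end. C6-C1 joins the furan carbon next to C5 to the carbon bearing the nitro and methyl groups. C2-C9, C5-C6 and C4-C1 each drop to a single bond, and C9-C5 rises to a double bond, with the methoxy group on its C5 end. The new six-membered carbon ring runs through C2, C9, C5, C6, C1 and C4, and the ring oxygen bridges C2 and C6. All energies are electronic energies in the gas phase; a reaction energy is the difference between the separate, relaxed molecules of the two sides; the geometries come from B3LYP-D3(BJ)/def2-SVP and stay the same at both levels. For this step the calculation gives a reaction energy of -16.5 kcal/mol at B3LYP-D3(BJ)/def2-SVP and of -11.4 kcal/mol at B3LYP-D3(BJ)/def2-TZVP: the reaction energy shifts by +5.1 kcal/mol. Within the class, over 4,069 counted steps, the same change of level shifts the reaction energy by +7.6 kcal/mol in the median, by +5.0 kcal/mol to +8.9 kcal/mol in eight of ten; this step is among those counted and lies inside that span. On a further step of the class, add 7.6 kcal/mol to its reaction energy at B3LYP-D3(BJ)/def2-SVP to estimate the one at B3LYP-D3(BJ)/def2-TZVP, give or take 2.6 kcal/mol (how far that span reaches from its median); what the margin covers is the shift's spread among the counted steps, not the error of either level. For this step the rule yields -16.5 kcal/mol plus 7.6 kcal/mol, that is -8.9 kcal/mol, where B3LYP-D3(BJ)/def2-TZVP gives -11.4 kcal/mol, 2.5 kcal/mol away, inside the margin. With the geometries unchanged, a better level, ωB97M-V/def2-TZVP, gives this step a reaction energy of -21.3 kcal/mol.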